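Which groups sit on or next to the reacting atoms? The step is drawn as `CC(C)(C)[C@@H:5]1[CH:1]=[CH:2][CH2:6][CH:10]=[CH:11]1>>CC(C)(C)[c:5]1[cH:1][cH:2][cH:6][cH:10][cH:11]1.[H][H]`. C5 carries a tert-butyl group, and H5 is its only hydrogen. C6 carries H6 and a second hydrogen, with no other group. C5 is bonded to C1 and C11, C6 to C2 and C10, and each of these four ring neighbours bears one hydrogen.

As drawn, from left to right, this step is a loss of dihydrogen from a cyclohexa-1,4-diene to an arene.

What stands on each side? On the left is one molecule, the diene `CC(C)(C)[CH:5]1[CH:1]=[CH:2][CH2:6][CH:10]=[CH:11]1`, a six-membered carbon ring with C1-C2 and C10-C11 as its double bonds. On the right are two molecules, the arene tert-butylbenzene, `CC(C)(C)c1ccccc1`, and dihydrogen, `[H][H]`.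

Which bonds are gone, and which is new? H5-C5 and C6-H6 break. H5-H6 forms, and it joins a hydrogen from C5 to a hydrogen from C6.

What becomes of the ring bonds? C5-C1, C5-C11, C2-C6 and C6-C10, drawn single in the diene, gain double-bond character in the arene. C1-C2 and C10-C11 are the drawn double bonds of the diene, and in the arene the double-bond character is shared among all six ring bonds.

Reaction energies are differences between the separate, relaxed molecules of the two sides; only the level of the energy changes: the geometries are those of B3LYP-D3(BJ)/def2-SVP; the comparison is of electronic energies in the gas phase.

For this step the calculation gives a reaction energy of -2.5 kcal/mol at B3LYP-D3(BJ)/def2-SVP and of 0.4 kcal/mol at ωB97M-V/def2-TZVP; that is a shift of +2.9 kcal/mol; the reaction energy's sign turns between the two levels.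

Over 117 counted steps of this class, the median shift is +2.7 kcal/mol, with eight of ten between +2.3 kcal/mol and +3.5 kcal/mol; among those counted, this step lies inside that span.

With a further step of this class in hand, the class's rule gives its reaction energy at ωB97M-V/def2-TZVP as the one at B3LYP-D3(BJ)/def2-SVP plus 2.7 kcal/mol, usually to within 0.8 kcal/mol, that span's farthest reach from its median; such a margin covers the move from one level to the other and says nothing of the error left at the second.

This step by the rule: -2.5 kcal/mol plus 2.7 kcal/mol comes to 0.2 kcal/mol; at ωB97M-V/def2-TZVP the calculation gives 0.4 kcal/mol, a gap of 0.2 kcal/mol, inside the margin.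

How often such an estimate holds was counted on some computed cases of the class; for further cases it may hold less often.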